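`[H]/N=[C:5](/C(=O)N(C)C)[O:4][CH3:2]`

Let us draw the ring in which the bonds change: at the saddle point the reacting atoms C5, O4, C2 and H2 close a ring of four. We start from `[H]/N=[C:5](/C(=O)N(C)C)[O:4][CH3:2]`. C5 is the imine carbon; it carries the dimethylamide group on one side and O4 on the other, and O4 carries the methyl carbon C2, on which H2 sits. The products are `[O:4]=[CH2:2]`, which is formaldehyde, and `[H]/N=[CH:5]/C(=O)N(C)C`.

Now we read the changes off the two drawings. C2-H2 breaks, and the hydrogen crosses the ring to the imine carbon, where C5-H2 forms. C5-O4 breaks, which cuts the methoxy oxygen away from the imine. C2-O4 rises to a double bond, and so the departing fragment leaves as a carbonyl compound. One molecule goes in and two come out, all in the same step. The imine nitrogen, its hydrogen and the amide are drawn alike on both sides of the arrow.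

What do we want to know about this step? How high does the saddle point stand above the reactant? How does the number read when other levels are applied to the same set of optimised structures? And what does the step cost from end to end? Before we write any energy on the board, we fix our convention: what follows is electronic energy at B3LYP-D3(BJ)/def2-SVP in the gas phase wherever nothing else is named, with each barrier counted from the minimum at the reactant end of the path.

We take the climb at the geometry's own level to begin with, where we find a barrier in electronic energy above the minimum at the reactant end of the path at B3LYP-D3(BJ)/def2-SVP in the gas phase that comes to 82.3 kcal/mol. The single points that leave the dispersion term out return a barrier in electronic energy above the minimum at the reactant end of the path at B3LYP/def2-SVP//B3LYP-D3(BJ)/def2-SVP in the gas phase that comes to 83.3 kcal/mol. The third level on our board yields a barrier in electronic energy above the minimum at the reactant end of the path at ωB97M-V/def2-TZVP//B3LYP-D3(BJ)/def2-SVP in the gas phase that comes to 84.4 kcal/mol.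

Next we write the energies from end to end, in the same order of levels. The optimised minima give a reaction energy of 18.3 kcal/mol in electronic energy between the minima at the two ends of the path at B3LYP-D3(BJ)/def2-SVP in the gas phase. Beside it we write a reaction energy of 18.1 kcal/mol in electronic energy between the minima at the two ends of the path at B3LYP/def2-SVP//B3LYP-D3(BJ)/def2-SVP in the gas phase. The last entry in this row is a reaction energy of 17.7 kcal/mol in electronic energy between the minima at the two ends of the path at ωB97M-V/def2-TZVP//B3LYP-D3(BJ)/def2-SVP in the gas phase.

Now the shifts of the barrier against the geometry's own level. For the second level on our board, set against B3LYP-D3(BJ)/def2-SVP, B3LYP/def2-SVP//B3LYP-D3(BJ)/def2-SVP moves the barrier, counted from the minimum at the reactant end of the path, by 0.9 kcal/mol, which counts as about the same, both in electronic energy in the gas phase. For the third, set against B3LYP-D3(BJ)/def2-SVP, ωB97M-V/def2-TZVP//B3LYP-D3(BJ)/def2-SVP raises the barrier, counted from the minimum at the reactant end of the path, by 2.1 kcal/mol, both in electronic energy in the gas phase.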